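In `CC(C)[C:6]1=[C:1](C(F)(F)F)[CH2:4][S:2](=O)(=O)[CH2:8]1>>CC(C)[C:6]([C:1](C(F)(F)F)=[CH2:4])=[CH2:8].O=[S:2]=O`, C4-S2 and C8-S2 break, C4-C1 and C6-C8 each rise to a double bond, and C1-C6 drops to a single bond. As drawn, from left to right, this step is a cheletropic loss of sulfur dioxide from a 3-sulfolene to a diene. The reactant is a five-membered ring of four carbons and one sulfur. The sulfur, S2, carries two oxygens, each drawn with a double bond, and is joined to the methylene carbons C4 and C8, which each carry two hydrogens. C4 is bonded to C1, which bears a trifluoromethyl group, and C8 is bonded to C6, which bears an isopropyl group through that group's central carbon. C1 and C6 carry no hydrogen and share the one carbon-carbon double bond of the ring. The ring opens at S2 alone: both breaking bonds end on that atom, and the drawing has no bond between C4 and C8. The product side holds two separate molecules. One is an open-chain diene whose chain runs C4, C1, C6, C8, with a methylene group at each end. The other is sulfur dioxide, in which S2 is bonded to its two oxygens alone. Both levels are run on one set of geometries, from B3LYP-D3(BJ)/def2-SVP; all energies are electronic energies in the gas phase; a reaction energy is the difference between the separate, relaxed molecules of the two sides. From B3LYP-D3(BJ)/def2-SVP to ωB97M-V/def2-TZVP this step's reaction energy goes from 10.1 kcal/mol to 18.8 kcal/mol; the shift is +8.7 kcal/mol. For this class (493 counted steps), the median shift is +8.8 kcal/mol and eight of ten fall between +7.6 kcal/mol and +10.1 kcal/mol; among those counted, this step lies inside that span. Given a further step of the class, add 8.8 kcal/mol to the value at B3LYP-D3(BJ)/def2-SVP, and the result estimates its reaction energy at ωB97M-V/def2-TZVP, give or take 1.3 kcal/mol (how far the span above reaches from its median); what the margin covers is the shift's spread among the counted steps, not the error of either level. For this step the rule yields 10.1 kcal/mol plus 8.8 kcal/mol, that is 18.9 kcal/mol, where ωB97M-V/def2-TZVP gives 18.8 kcal/mol, a gap of 0.1 kcal/mol, inside the margin.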